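`C[CH:8]=[O:3].C[CH:6]1CC=[C:1]1[CH3:9]`

At the saddle point, six reacting atoms form the ring in which the bonds change, C8, O3, H9, C9, C1 and C6, in the reaction `C[CH:8]=[O:3].C[CH:6]1CC=[C:1]1[CH3:9]>>C[CH:8]([OH:3])[CH:6](C)CC=[C:1]=[CH2:9]`. In this step, as in every member of its class, a carbon-carbon bond forms, a hydrogen-oxygen bond forms, a carbon-carbon bond breaks, a carbon-hydrogen bond breaks, a carbon-carbon single bond becomes a double bond and a carbon-oxygen double bond becomes a single bond; the members are steps that start from two molecules, all from a public data set and recomputed here. Of a structure only the changing bonds, and which of them have an atom in common, decide on membership; 10 non-hydrogen atoms is the largest member's size. One molecule is acetaldehyde, whose carbonyl carbon C8 bears a methyl group and a hydrogen and is double-bonded to the oxygen O3. The other molecule is a dimethylcyclobutene. Four carbons make up its ring: C6, a methylene carbon, an alkene carbon bearing one hydrogen, and C1, the second alkene carbon. C6 bears a methyl group and a hydrogen. C1 bears the methyl carbon C9, and H9 is one of the three hydrogens on C9. C8-C6 forms and joins the two molecules, while C6-C1 breaks and opens the four-membered ring. C9-H9 breaks and O3-H9 forms, which places H9 on the oxygen. C9-C1 rises to a double bond, and C8-O3 drops to a single bond. The product is an open chain with a hydroxyl group on C8 and a terminal allene at its far end, where C1 carries two double bonds and C9 is a methylene end. Both barriers count from the separated molecules, at B3LYP-D3(BJ)/def2-SVP in the gas phase, with geometries and harmonic frequencies of that level; in this class two molecules meet at the saddle point. The zero-point energy is the vibrational energy left at absolute zero; the saddle point's share less the starting point's is added to the electronic barrier. With zero-point energy the barrier of this step reads 74.5 kcal/mol, in electronic energy 76.3 kcal/mol: they differ by the correction, -1.8 kcal/mol. In the 48 steps counted for this class the median correction is -2.1 kcal/mol, four in five from -3.6 kcal/mol to -0.9 kcal/mol; this step's correction lies inside that range. With only the electronic barrier of a further step in hand: take off 2.1 kcal/mol, keep 1.5 kcal/mol as margin; at least four of five counted steps lay inside. Applied here the rule yields 74.2 kcal/mol, the calculation 74.5 kcal/mol; that leaves 0.3 kcal/mol, which is inside the margin. With the geometries unchanged, a better level, ωB97M-V/def2-TZVP, gives this step an electronic barrier of 86.5 kcal/mol.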